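What the drawing of `CC[C@@:7]1(c2cccc(Cl)c2)[CH2:4][C:6](=O)[O:3]1>>CC[C:7](c1cccc(Cl)c1)=[CH2:4].O=[C:6]=[O:3]` shows directly is which groups sit on the reacting atoms. C7 carries an ethyl group and a phenyl ring with chlorine at a meta position, and beyond these two carbon substituents it is bonded to C4 and O3. C4 is a methylene carbon with two hydrogens, and nothing but C7 and C6 joins it to the rest of the molecule. C6 is a carbonyl carbon: besides C4 and O3 it holds an exocyclic oxygen through a double bond. O3 bears no hydrogen and links C6 to C7.

The step drawn here, read from left to right, is a loss of carbon dioxide from a beta-lactone ([2+2] cycloreversion to an alkene).

In the reactant `CC[C@@:7]1(c2cccc(Cl)c2)[CH2:4][C:6](=O)[O:3]1`, the atoms C7, C4, C6 and O3 make up a four-membered ring. C7 is a quaternary carbon and a stereocentre, with four different groups on it: the ethyl group, the chlorophenyl ring, C4 and O3. The ethyl group and the chlorophenyl ring lie outside the four-membered ring, and their bonds appear among none that change.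

Two bonds of the ring break: C4-C6 and C7-O3. They share no atom. C4-C6 joins the methylene carbon to the carbonyl carbon, and C7-O3 joins the ring oxygen to the carbon bearing the ethyl and aryl groups. The two ring bonds that remain are C4-C7 and O3-C6, and each rises to a double bond. One molecule thus gives two. C7 and C4 end up in the alkene `CC[C:7](c1cccc(Cl)c1)=[CH2:4]`, which has a methylene end at C4, while C7 holds the ethyl group and the chlorophenyl ring. With two identical hydrogens on C4, the stereocentre of the reactant is gone from this product. C6 and O3 end up in carbon dioxide `O=[C:6]=[O:3]`, where C6 is the central carbon, and the exocyclic oxygen stays double-bonded to it as drawn. Counting atoms across the arrow, every carbon and oxygen of the reactant is found in one of the two products.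

How far have C4-C6 and C7-O3 each come at the saddle point of this step?

A bond's progress is the share made of its change in Wiberg bond order from end to end of the path; the energies, electronic, in the gas phase, at B3LYP-D3(BJ)/def2-SVP, count from the minimum at the reactant end of the path. 32.4 kcal/mol up to the saddle point, -13.6 kcal/mol from end to end of the path. At the saddle point C4-C6 measures 1.73 Å (bond order 0.63) and C7-O3 measures 2.23 Å (bond order 0.15). 58%: so far, on the mean, the two breaking bonds have come at the saddle point; over 142 steps of the class, computed alike, the median is 59%, and the middle eight tenths run from 57% to 60%: this step lies at the lower edge of that span. Up to a reaction energy of -14.7 kcal/mol, their median, these steps make up the more downhill half, with saddle points at a median of 59%; the other half at 59%: in this class the two halves do not part clearly; this step is of the less downhill half. Its class beside two others computed alike, in the order of their median reaction energies; each gives that median and the median of how far the bonds have come at the saddle points: a diimide reduction of an alkyne, 67 steps: -89.5 kcal/mol, 15%; this step's class, 142 steps: -14.7 kcal/mol, 59%; a loss of carbon monoxide from a pyrrole-2,3-dione to an imidoylketene, 49 steps: +39.7 kcal/mol, 75%. In 0 of every 100 steps of this step's class the bond that stands in C4-C6's place is further along at the saddle point than the one in C7-O3's, in 98 the other way round; in 2 the two are level or no call can be made; in this step C7-O3 is the further along. At the more reliable ωB97M-V/def2-TZVP the median reaction energy for the loss of carbon monoxide from a pyrrole-2,3-dione to an imidoylketene would be about +31 kcal/mol in place of +39.7 kcal/mol.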